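`C1N(c2[c:3]c(c(c(C(C)(C)C)c2)OC)N(C(c2ccc(cc2)NS(=O)(C)=O)=O)C[CH:8]=[CH2:5])C(NC(C1)=O)=O`

How far apart do C3 and C8 stand at the transition state of this step, and how high is the barrier? The step as drawn is `C1N(c2[c:3]c(c(c(C(C)(C)C)c2)OC)N(C(c2ccc(cc2)NS(=O)(C)=O)=O)C[CH:8]=[CH2:5])C(NC(C1)=O)=O>>CS(=O)(Nc1ccc(C(=O)N2C[C@@H:8]([CH2:5])[c:3]3c2c(c(C(C)(C)C)cc3N2CCC(=O)NC2=O)OC)cc1)=O`.

The change drawn is a closure of a five-membered ring by an aryl radical on an allyl group.

In the reactant, C3 is a carbon of the benzene ring with no hydrogen drawn on it. One neighbour of C3 carries the amide nitrogen. The other neighbour carries the nitrogen of the ring that holds two carbonyl groups. A methoxy group sits on the ring carbon next to the one bearing the amide nitrogen, and a tert-butyl group sits beyond the methoxy group. The amide nitrogen also bears the allyl group, whose methylene carbon is bonded to C8, and C8 is doubly bonded to the terminal carbon C5. The amide carbonyl carries a second benzene ring with a sulfonamide group.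

One bond forms: C8-C3. No drawn bond breaks. C5-C8 falls to a single bond, and the product is drawn with the unpaired electron on C5.

How long is the new bond at the transition state, and how much of the double bond has changed there? The reactant has a C5-C8 separation of 1.33 Å at the reactant end of the path. The transition state has C8-C3 measuring 2.28 Å in the transition structure, with a C5-C8 length of 1.35 Å at the transition state. The product has C8-C3 of length 1.52 Å at the end of the path, with C5-C8 at 1.48 Å at the product end.

What does this geometry cost in energy? For the energies, counting starts at the starting minimum, in gas-phase electronic energy. The energies and geometries come from a neural network potential, OrbMol v2. The calculation finds a 3.2 kcal/mol barrier for this step. The barrier is that of a single starting conformer.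

And what is the energy balance of the whole step? For the two sides there is a reaction energy of -33.5 kcal/mol between the path's two minima. The potential approximates ωB97M-V/def2-TZVPD.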